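The question: what barrier does this step have at two levels of theory, where does it stand among the steps of its class, and what does that give for a next step of the class? In `O[CH:1]=[O:6].C/[CH:3]=[CH:2]\N>>C[CH:3]1[CH:1](O)[O:6][CH:2]1N`, C1 of formic acid carries a hydroxyl group and a hydrogen and is double-bonded to O6, C2 of the enamine carries an amino group and a hydrogen, and C3 carries a methyl group and a hydrogen, with the methyl and amino groups drawn cis across C2-C3. The bonds that change in this step: a carbon-carbon bond forms, a carbon-oxygen bond forms, a carbon-carbon double bond becomes a single bond and a carbon-oxygen double bond becomes a single bond; the members of its class, steps that start from two molecules, drawn from a public data set and recomputed here, share this pattern. Membership goes by the changing bonds and by which of them share an atom, not by what else the molecules bear; the largest member has 10 non-hydrogen atoms. Formic acid brings the double bond C1-O6 and the enamine brings the double bond C2-C3. The methyl-bearing carbon C3 bonds to the carbonyl carbon: C3-C1 forms. The carbonyl oxygen bonds to the amine-bearing carbon: C2-O6 forms. C2-C3 drops to a single bond, and C1-O6 drops to a single bond. At the saddle point the reacting atoms form a ring of four atoms. The product is an oxetane, a four-membered ring of one oxygen and three carbons, in which O6 links C1 to C2, and C1 bears the hydroxyl group, C2 the amino group and C3 the methyl group, each with one hydrogen. Electronic energies in the gas phase, barriers from the separated molecules; both levels on geometries from B3LYP-D3(BJ)/def2-SVP. -0.7 kcal/mol: by so much this step's barrier moves from M06-2X/def2-TZVP, 35.6 kcal/mol, to ωB97M-V/def2-TZVP, 34.9 kcal/mol. Among the 193 steps of its class computed alike the median move is -1.5 kcal/mol; between -2.3 kcal/mol and -0.9 kcal/mol lie eight of ten: this step lies over the upper end of that span. A next step of this class computed alike: its barrier at M06-2X/def2-TZVP plus the class's median, give or take 0.8 kcal/mol, is what to expect at ωB97M-V/def2-TZVP: it held in eight of ten or more of these steps. Left as it stands, this step's 35.6 kcal/mol at M06-2X/def2-TZVP lies 0.7 kcal/mol from its barrier at ωB97M-V/def2-TZVP; once the median is added the distance is 0.8 kcal/mol (the sum: 34.1 kcal/mol): within the allowance; here the barrier at M06-2X/def2-TZVP taken as it is lies nearer than the sum; the allowance is the longer of the span's two sides from the median, so a step beyond the end nearer the median can still lie within the allowance. This step is itself among the 193 steps counted.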